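How high is the barrier of this step, and does "the barrier" have one value or several?

Start with the drawing: `COc1ccc([C:8](/[CH:4]=[CH:1]\[CH3:6])=[O:2])cc1>>COc1ccc(/[C:8](=[CH:4]/[CH:1]=[CH2:6])[OH:2])cc1`. O2 is the carbonyl oxygen on C8. C8 also carries a benzene ring with a methoxy group para to it, and the chain C4, C1, C6. C4 and C1 share the double bond, and C6 is a methyl group on C1 that holds H6. On going to the product, the H6-O2 bond forms and H6-C6 breaks. C6-C1 rises to a double bond, C1-C4 drops to a single bond, C4-C8 rises to a double bond, and C8-O2 drops to a single bond.

The step drawn here, read from left to right, is a [1,5] sigmatropic shift of hydrogen from a methyl group, cis to the carbonyl group, to the oxygen of an enone or enal, giving a dienol.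

What would one say from the structures alone? The forecaster reasoned that the cis double bond brings the methyl group close to the carbonyl oxygen, so reaching the cyclic transition state should cost little. It reasoned that sharing the hydrogen between carbon and oxygen should still be costly. The forecaster judged that the remote methoxy group would do little to lower the barrier. For the energy of the step, the forecaster reasoned that turning a carbonyl group into an enol should be uphill. It expected the conjugation of the dienol to offset part of that penalty, and it expected a step that ends uphill all the same.

Now for the count itself, which needs a convention. The setting, unless another is named: electronic energy, ωB97M-V/def2-TZVP//B3LYP-D3(BJ)/def2-SVP, the gas phase, with a barrier measured from the reactant at its lowest located minimum. The calculation gives a barrier of 30.6 kcal/mol at ωB97M-V/def2-TZVP//B3LYP-D3(BJ)/def2-SVP in the gas phase, in electronic energy, above the reactant at its lowest located minimum. The blind forecast of 38.0 kcal/mol for the barrier in electronic energy above the reactant at its lowest located minimum at ωB97M-V/def2-TZVP//B3LYP-D3(BJ)/def2-SVP in the gas phase turned out 7.4 kcal/mol too high.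

Next comes the starting point of the count. The minimum at the reactant end of the path is a starting point of its own. That starting point brings a barrier of 30.7 kcal/mol at ωB97M-V/def2-TZVP//B3LYP-D3(BJ)/def2-SVP in the gas phase, in electronic energy, above the minimum at the reactant end of the path.

Now hold the geometries fixed and change the level. On the geometries optimised at B3LYP-D3(BJ)/def2-SVP, the saddle point's and those of the minima on both sides, the barrier in electronic energy above the reactant at its lowest located minimum in the gas phase comes to 27.6 kcal/mol at B3LYP-D3(BJ)/def2-SVP, 31.9 kcal/mol at B3LYP/6-31G(d), 32.5 kcal/mol at M06-2X/6-31G(d) and 30.6 kcal/mol at ωB97M-V/def2-TZVP. Each shift is read against the level of the geometries. Going from B3LYP-D3(BJ)/def2-SVP to B3LYP/6-31G(d)//B3LYP-D3(BJ)/def2-SVP, in electronic energy in the gas phase, raises the barrier, counted from the reactant at its lowest located minimum, by 4.3 kcal/mol. Going from B3LYP-D3(BJ)/def2-SVP to M06-2X/6-31G(d)//B3LYP-D3(BJ)/def2-SVP, in electronic energy in the gas phase, raises the barrier, counted from the reactant at its lowest located minimum, by 4.9 kcal/mol.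

Solvent comes last, with four continuum treatments. Going from the gas phase to a conductor-like polarizable continuum model of acetonitrile at B3LYP-D3(BJ)/def2-SVP, in electronic energy, raises the barrier, counted from the reactant at its lowest located minimum, by 1.3 kcal/mol. With the second model of that solvent, going from the gas phase to the SMD (solvation model based on density) continuum model of acetonitrile at B3LYP-D3(BJ)/def2-SVP, in electronic energy, raises the barrier, counted from the reactant at its lowest located minimum, by 1.1 kcal/mol. Turning to the other solvent, going from the gas phase to a conductor-like polarizable continuum model of toluene at B3LYP-D3(BJ)/def2-SVP, in electronic energy, moves the barrier, counted from the reactant at its lowest located minimum, by 0.7 kcal/mol: the two values count as about the same. With its second model, going from the gas phase to the SMD (solvation model based on density) continuum model of toluene at B3LYP-D3(BJ)/def2-SVP, in electronic energy, moves the barrier, counted from the reactant at its lowest located minimum, by 0.6 kcal/mol: the two values count as about the same.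

That leaves the place where the step leads. The step ends with a reaction energy of 10.9 kcal/mol at B3LYP-D3(BJ)/def2-SVP in the gas phase, in electronic energy, between the minima at the two ends of the path. It shows a reaction energy of 10.7 kcal/mol at ωB97M-V/def2-TZVP//B3LYP-D3(BJ)/def2-SVP in the gas phase, in electronic energy, between the minima at the two ends of the path. The calculation also has a reaction energy of 10.5 kcal/mol at ωB97M-V/def2-TZVP//B3LYP-D3(BJ)/def2-SVP in the gas phase, in electronic energy, between the reactant and the product, each at its lowest located minimum. The blind forecast of 9.0 kcal/mol for the reaction energy in electronic energy between the reactant and the product, each at its lowest located minimum at ωB97M-V/def2-TZVP//B3LYP-D3(BJ)/def2-SVP in the gas phase turned out 1.5 kcal/mol too low, which counts as a hit.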